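`C[C:3]#[N+:5][N-:4]c1ccccc1.C[C:1]#[CH:7]>>C[c:3]1[n:5][n:4](-c2ccccc2)[c:1](C)[cH:7]1`

`C[C:3]#[N+:5][N-:4]c1ccccc1.Br[C:1]#[CH:7]>>C[c:3]1[n:5][n:4](-c2ccccc2)[c:1](Br)[cH:7]1`

One class holds both reactions shown: taken from left to right as drawn, either one is a 1,3-dipolar cycloaddition of a nitrile imine to an alkyne.

Both reactions start from the same nitrile imine, in which C3 carries a methyl group and is triply bonded to N5, N5 is singly bonded to N4, and N4 carries a phenyl ring; N5 bears a formal positive charge and N4 a formal negative one. The second molecule on the left-hand side is an alkyne with the triple bond C7-C1, and C7 carries hydrogen. In the methyl member, C1 carries a methyl group; in the bromo member, C1 carries a bromine atom. The right-hand side of each reaction is one neutral molecule with a five-membered ring. Its ring atoms, in order, are C3, N5, N4, C1 and C7. The right-hand side has two new bonds, C3-C7 and N4-C1. No atoms are parted, but the triple bonds C3-N5 and C7-C1 are gone: each of these atom pairs stands in the ring, drawn as a double bond in one alternating form, and the formal charges are gone as well. The group that differs between the members stands directly on C1, an atom whose bonds change, on both sides: at the end of the triple bond on the left, and on the ring atom bonded to N4 and C7 on the right.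

Structures are not part of the comparison: reactants and products are those optimised at B3LYP-D3(BJ)/def2-SVP for both levels; what is compared throughout is the electronic reaction energy in the gas phase; which member has the lower, that is the more negative, reaction energy is said only for differences above 1.0 kcal/mol; one definition serves both members: right-hand side less left-hand side, taken between the separate, relaxed molecules of the two sides.

At B3LYP-D3(BJ)/def2-SVP, -104.6 kcal/mol is computed as the reaction energy of the methyl member, -109.1 kcal/mol as that of the bromo member, so that the bromo member lies 4.5 kcal/mol lower.

The methyl member's reaction energy at ωB97M-V/def2-TZVP amounts to -107.6 kcal/mol, the bromo member's to -112.1 kcal/mol; the bromo member's reaction energy is the lower of the two, by 4.5 kcal/mol.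

The bromo member's reaction energy less the methyl member's equals the energy of an exchange on paper, in which the bromo member's reaction runs forwards and the methyl member's backwards.

From B3LYP-D3(BJ)/def2-SVP to ωB97M-V/def2-TZVP, -3.0 kcal/mol is the shift of the methyl member's reaction energy and -3.0 kcal/mol that of the bromo member's: the difference stays at -4.5 kcal/mol, the same to the tenth.

In this class, where 190 pairs of 199 reactions are counted, a pair's difference changes by a median of 0.4 kcal/mol, against 2.0 kcal/mol for a reaction energy alone, both as sizes; in eight pairs out of ten the change is 1.1 kcal/mol or less; ranking is possible at B3LYP-D3(BJ)/def2-SVP for 136 pairs: at ωB97M-V/def2-TZVP the ranking comes out the same in 126, opposite in none, too close to call in 10; this pair was itself counted for the class.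

If a pair is a new one of this class, take the difference at ωB97M-V/def2-TZVP to be its value at B3LYP-D3(BJ)/def2-SVP: within 1.1 kcal/mol of that value eight times out of ten; in 126 of the 136 ranked pairs the lower member stays the same; single reaction energies are shifted at least twice as much, 2.0 kcal/mol against 0.4 kcal/mol in the median; agreement between the two settings is counted; the accuracy of either level is a separate matter.

In this pair the difference is the same to the tenth at both settings, within the rule's 1.1 kcal/mol; and the bromo member keeps the lower reaction energy from B3LYP-D3(BJ)/def2-SVP to ωB97M-V/def2-TZVP.

How often such an estimate holds was counted on some computed cases of the class; for further cases it may hold less often.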